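The bonds that have to be made and broken in `[CH2:2]=[CH2:3].NC(=O)[C:9](=O)[CH:1]=O>>NC(=O)[C:9](=O)[CH2:3][CH2:2][CH:1]=O` are these: C3-C9 and C2-C1 form, and C9-C1 breaks. By its class are meant the steps of two public data sets, computed anew, that share its pattern of bonds formed, broken and changed in order between the same elements.

What are the two molecules? One is ethene, `[CH2:2]=[CH2:3]`: two methylene carbons, C2 and C3, joined by a double bond, with nothing but hydrogen on either of them. The other, `NC(=O)[C:9](=O)[CH:1]=O`, is an open chain of three carbons, each bearing a doubly bonded oxygen. At one end of the chain stands a primary amide group. At the other end stands C1, an aldehyde carbon with its one hydrogen. Between them stands C9, a ketone carbon.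

Where does the bond that breaks lie? C9-C1 is the single bond between the ketone carbon and the aldehyde carbon, and it breaks.

What becomes of ethene? At the ketone carbon, C3-C9 forms. At the aldehyde carbon, C2-C1 forms. C3-C2 drops to a single bond. The amide group and the oxygens on C9 and C1 take no part in any bond change as drawn, and no hydrogen moves.

Which atoms make up the ring of the transition state? C9, C3, C2 and C1 are the reacting atoms, and at the saddle point they form a ring of four atoms.

What is new in `NC(=O)[C:9](=O)[CH2:3][CH2:2][CH:1]=O`? It is an open chain of five carbons, with the two carbons of ethene now standing as methylene groups between C9 and C1. C9 bears C3 in place of C1, and C1 bears C2 in place of C9.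

Electronic energies in the gas phase, barriers from the separated molecules; both levels on geometries from B3LYP-D3(BJ)/def2-SVP. At B3LYP/def2-SVP this step's barrier is 46.6 kcal/mol, at B3LYP-D3(BJ)/def2-SVP 40.3 kcal/mol: a move by -6.3 kcal/mol. Its class, 189 steps computed alike, has a median of -7.1 kcal/mol for that change, with eight of ten from -8.6 kcal/mol to -5.6 kcal/mol: this step lies inside that span. What to allow for on a next step of this class computed alike: 1.5 kcal/mol around the barrier at B3LYP/def2-SVP with the class's median added, as in eight of ten or more of these steps. On this step itself 46.6 kcal/mol with the median added gives 39.5 kcal/mol, 0.8 kcal/mol from the 40.3 kcal/mol at B3LYP-D3(BJ)/def2-SVP: within that allowance; without the median added the miss is 6.3 kcal/mol; this step is one of the 189 steps counted.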